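`C[C@H:7]1[C:5](=O)[CH:9]=[C:6]1c1ccc(C(F)(F)F)cc1>>C/[CH:7]=[C:6](\c1ccc(C(F)(F)F)cc1)[CH:9]=[C:5]=O`

`CO[C:6]1=[CH:9][C:5](=O)[C@H:7]1C>>CO/[C:6]([CH:9]=[C:5]=O)=[CH:7]\C`

The two reactions shown share their class: either one, taken from left to right as drawn, is an electrocyclic ring opening of a cyclobutenone to a vinylketene.

The single change between the two structures is the group on C6: a 4-(trifluoromethyl)phenyl group in the 4-(trifluoromethyl)phenyl member, a methoxy group in the methoxy member. On the left-hand side of each reaction stands a four-membered ring, the cyclobutenone. Its atoms are the carbonyl carbon C5, the ring carbon C9 with one hydrogen, C6 with the varied group, and the saturated carbon C7 with one hydrogen and a methyl group. On the right-hand side stands an open chain, the vinylketene, which runs from C7 through C6 and C9 to C5, and C5 carries the oxygen at its end. In both reactions C5-C7 breaks, C6-C7 rises to a double bond, C5-C9 rises to a double bond, and C9-C6 drops to a single bond. The varied group is bonded to C6 on both sides, so it sits directly on an atom whose bonds change. In the methoxy member the oxygen is the atom bonded to C6, and a methyl group stands on that oxygen. In the 4-(trifluoromethyl)phenyl member a carbon of the benzene ring is the atom bonded to C6, and the trifluoromethyl group stands on the ring carbon para to it, with the benzene ring between that group and the atoms whose bonds change.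

A difference of 1.0 kcal/mol or less is too close to call; above that, the lower reaction energy is the more negative or less positive one; the four numbers rest on the structures optimised in the gas phase; the level B3LYP-D3(BJ)/def2-SVP and electronic energy are common to the four reaction energies; a reaction energy is, for both members, the difference between the reactant and the product, each at its lowest located minimum, left-hand side subtracted from right-hand side.

For the reaction energy in the gas phase the calculation returns 0.0 kcal/mol for the 4-(trifluoromethyl)phenyl member and 5.1 kcal/mol for the methoxy member; the 4-(trifluoromethyl)phenyl member's reaction energy is the lower of the two, by 5.1 kcal/mol.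

The 4-(trifluoromethyl)phenyl member has a reaction energy of 1.4 kcal/mol in a conductor-like polarizable continuum model of toluene, the methoxy member one of 6.8 kcal/mol: the 4-(trifluoromethyl)phenyl member is lower in reaction energy by 5.4 kcal/mol.

On paper, the methoxy member's reaction forwards and the 4-(trifluoromethyl)phenyl member's backwards add up to an exchange, whose energy is the methoxy member's reaction energy less the 4-(trifluoromethyl)phenyl member's.

As the medium changes, the 4-(trifluoromethyl)phenyl member's reaction energy shifts by +1.4 kcal/mol, the methoxy member's by +1.7 kcal/mol: the difference goes from +5.1 kcal/mol to +5.4 kcal/mol, a change of 0.3 kcal/mol.

In this class, where 275 pairs of 256 reactions are counted, 0.3 kcal/mol is the median size of a difference's change, 1.0 kcal/mol that of a reaction energy's shift; in eight pairs out of ten the change is 0.5 kcal/mol or less; ranking is possible in the gas phase for 198 pairs: in the conductor-like model of toluene the ranking comes out the same in 188, opposite in none, too close to call in 10; this pair is part of that count.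

Looking ahead to the next pair of this class, the difference in the gas phase is kept as the estimate in the conductor-like model of toluene, with 0.5 kcal/mol either way covering eight cases out of ten; in 188 of the 198 ranked pairs the lower member stays the same; one reaction energy alone shifts by 1.0 kcal/mol in the median, at least double the 0.3 kcal/mol of a difference; what is measured is the change of medium, not the error of the continuum model.

In this pair the difference changes by 0.3 kcal/mol, within the rule's 0.5 kcal/mol; the ranking is the same both times: the 4-(trifluoromethyl)phenyl member lies lower in the gas phase and in the conductor-like model of toluene.

How often such an estimate holds was counted on some computed cases of the class; for further cases it may hold less often.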